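`C[Si](C)(C)[C:4]1=[C:10](C)[N:9](C)[C:6](=[O:3])[C:1]1=O>>C[Si](C)(C)[C:4](/[C:10](C)=[N:9]/C)=[C:1]=O.[C-:6]#[O+:3]`

`C[C:10]1=[C:4](C(F)(F)F)[C:1](=[O:8])[C:6](=[O:3])[N:9]1C>>C/[C:10]([C:4](C(F)(F)F)=[C:1]=[O:8])=[N:9]\C.[C-:6]#[O+:3]`

Each of the two reactions drawn here, read from left to right, is a loss of carbon monoxide from a pyrrole-2,3-dione to an imidoylketene.

What stays the same in the trimethylsilyl member and the trifluoromethyl member is the skeleton and each bond drawn to break. Each reactant is built on a five-membered ring. Its atoms run C4, C10, N9, C6, C1 and back to C4, with a double bond between C4 and C10, a methyl group on C10, a methyl group on N9, and carbonyl groups at C1 and C6, the one at C6 holding O3. In each reaction N9-C6 breaks and C6-C1 breaks, and the drawing marks no bond as forming. These two cuts open the ring and release C6 with O3 as carbon monoxide. In the remaining chain, N9-C10 rises to a double bond, C1-C4 rises to a double bond, and C4-C10 drops to a single bond; in the carbon monoxide, C6-O3 rises to a triple bond. The one group that changes stands on C4: trimethylsilyl, attached through silicon, in one member, and trifluoromethyl, attached through carbon, in the other. C4 belongs to neither breaking bond; it is bonded directly to C1, an end of C6-C1, and to C10. The second product is the imidoylketene, which carries the changed group on C4, with C1 at the ketene end and the methyl group still on C10.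

The numbers compared are barriers at B3LYP-D3(BJ)/def2-SVP in the gas phase; no lower barrier is named where the two lie within 1.0 kcal/mol; both kinds of energy are asked on one set of geometries, optimised at B3LYP-D3(BJ)/def2-SVP, with the harmonic frequencies from there; the two barriers have one kind of zero: the reactant at its lowest located minimum; for the free energies every molecule counts as an ideal gas at 1 atm and 298.15 K. For the trimethylsilyl member the barrier in electronic energy is 46.2 kcal/mol, for the trifluoromethyl member it is 48.4 kcal/mol; between the two lies a gap of 2.2 kcal/mol, the trimethylsilyl member being the lower. The barriers in free energy are 42.0 kcal/mol for the trimethylsilyl member and 43.8 kcal/mol for the trifluoromethyl member; the trimethylsilyl member's is the lower by 1.8 kcal/mol. The barriers move by -4.2 kcal/mol for the trimethylsilyl member and by -4.6 kcal/mol for the trifluoromethyl member between electronic energy and free energy; the trifluoromethyl member's barrier less the trimethylsilyl member's makes a gap of +2.2 kcal/mol before the change and of +1.8 kcal/mol after, a move of 0.4 kcal/mol. Taking the counted pairs of the class together, 202 pairs of 139 reactions, the median size of a barrier's move is 4.6 kcal/mol, that of a gap's move 0.3 kcal/mol; 0.8 kcal/mol or less holds for eight of ten gaps; where the gap is called in electronic energy, in 139 pairs, the order holds in free energy in 133, turns in none and is too close to call in 6; this pair is among those counted. If a further pair of this class is in question, the gap in free energy is estimated as the gap in electronic energy, plus or minus 0.8 kcal/mol in eight cases of ten; against a gap's 0.3 kcal/mol, a barrier's own median move is 4.6 kcal/mol: twice as much or more; these numbers leave aside how near the harmonic treatment comes to the truth. The gap of this pair moves by 0.4 kcal/mol, which lies within the 0.8 kcal/mol of eight in ten; the order of the two holds, with the trimethylsilyl member the lower in electronic energy as in free energy.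

How often such an estimate holds was counted on some computed cases of the class; for further cases it may hold less often.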